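`[H]/N=[CH:7]\[O:9][C:3](=O)[OH:2]`

Study note to self: the ring of reacting atoms at the saddle point, four atoms in all, is C7, O9, C3 and O2, in the step `[H]/N=[CH:7]\[O:9][C:3](=O)[OH:2]>>O=[C:3]=[O:9].[H]/N=[CH:7]\[OH:2]`. The bonds that change in this step: a carbon-oxygen bond forms, two carbon-oxygen bonds break and a carbon-oxygen single bond becomes a double bond; the members of its class, steps that start from one molecule, drawn from two public data sets and recomputed here, share this pattern. The class takes in which changing bonds share an atom and leaves out all else in a structure; in size the members go up to 10 non-hydrogen atoms. Now the drawing itself, worked through by hand. The reactant is one open-chain molecule, and reading along the chain gives the nitrogen, C7, O9, C3 and O2. Its two carbons, C7 and C3, are joined through O9, which bears no hydrogen. C7 bears one hydrogen and a double bond to the nitrogen, and that nitrogen bears a hydrogen of its own. C3 is a carbonyl carbon with three oxygens on it as drawn: O9, the hydroxyl oxygen O2, and a doubly bonded oxygen that has no label. No atom in the reactant or in either product carries a formal charge. Now the changes. C7-O2 forms as the one new single bond. C7-O9 breaks and C3-O2 breaks. C3-O9 rises to a double bond. One molecule gives two: carbon dioxide, made up of C3, O9 and the unlabelled oxygen, and a smaller molecule in which C7 now bears the hydroxyl oxygen O2. In this class one molecule passes through the saddle point; level, geometries and harmonic frequencies: B3LYP-D3(BJ)/def2-SVP; an ideal gas, 298.15 K, 1 atm; barriers count from the minimum at the reactant end of the path. The Gibbs free energy of activation is the electronic barrier plus the changes in zero-point energy and thermal enthalpy, plus the entropy term, which is minus the temperature times the change in entropy. In electronic energy the barrier is 50.3 kcal/mol, in free energy 48.1 kcal/mol: this step's correction comes to -2.2 kcal/mol. Four in five of 110 counted steps of the class show a correction from -3.4 kcal/mol to -0.9 kcal/mol, median -2.1 kcal/mol; this step's correction lies inside that range. An estimate for a further step of the class: its electronic barrier with 2.1 kcal/mol taken off, give or take 1.3 kcal/mol; at least four counted steps in five bear that out. On this step the rule predicts 48.2 kcal/mol, the calculation finds 48.1 kcal/mol, 0.1 kcal/mol away, inside the margin.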